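Start at the reactant end of the path, with the step as drawn: `c1cc(-[c:1]2nc[cH:7][n:5][n:8]2)co1.Fc1cccc([C:2]#[CH:9])c1>>Fc1cccc(-[c:2]2[c:1](-c3ccoc3)nc[cH:7][cH:9]2)c1.[N:8]#[N:5]`. On the left stand two molecules. One has a six-membered ring with three nitrogens, and its C1 carries a furan ring. C1 sits between N8 and an unlabelled ring nitrogen, N8 is bonded to N5, and N5 to C7, which carries a hydrogen. The other is a terminal alkyne: C9 carries the hydrogen and C2 the fluorophenyl ring. On the right stand a pyridine ring and dinitrogen. To get there, C7-C9 and C1-C2 must form, and C7-N5 and N8-C1 must break. N5 and N8 leave the ring as a pair, and they are the two atoms of the dinitrogen. What stays of the old ring is C1, C7 and the carbon and nitrogen between them; C2 and C9 close the new six-membered ring. For anyone planning a synthesis, the drawing already fixes the placement: the furan ring on C1 and the fluorophenyl ring on C2 end up on neighbouring ring carbons, and C9, with its hydrogen, ends up bonded to C7.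

As drawn, from left to right, this step is a Diels-Alder reaction of a triazine or pyridazine with an alkyne in which dinitrogen leaves in the same kinetic step. From the saddle point the path followed at this level leads down to the aromatic ring and dinitrogen and passes the bicyclic adduct's geometry without stopping at a minimum.

From here on, energies are given in electronic energy at B3LYP-D3(BJ)/def2-SVP in the gas phase and a barrier is counted from the complex of the two partners, unless something else is named. Also, by bond order is meant the Wiberg bond order in the IAO basis, by charge the IAO charge.

Where on the way does the transition state lie? The transition state is reached at 15% of the stretch of the path in which the bonds change. The atoms to watch there are the pair C7 and C9, the pair C1 and C2, and the two ring bonds C7-N5 and N8-C1. At 15% of the stretch of the path in which the bonds change, the electronic energy at B3LYP-D3(BJ)/def2-SVP in the gas phase is 24.9 kcal/mol above the complex of the two partners, with C7-C9 at 1.87 Å (bond order 0.53), C1-C2 at 2.69 Å (0.15), C7-N5 at 1.40 Å (1.17), N8-C1 at 1.38 Å (1.23).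

How high is the climb to that point? The calculation gives a barrier that comes to 24.9 kcal/mol in electronic energy above the complex of the two partners at B3LYP-D3(BJ)/def2-SVP in the gas phase. Beside it stands a barrier that comes to 30.9 kcal/mol in electronic energy above the complex of the two partners at ωB97M-V/def2-TZVP//B3LYP-D3(BJ)/def2-SVP in the gas phase.

Which of the two new bonds has come further there? At the transition state, C7-C9 is further along than C1-C2. And how far have all four bonds come at that point? At the transition state the four forming and breaking bonds stand, on average, at 20% of their change in bond order; under 40% counts as early and over 60% as late, so it is early; the per cent of the stretch measures something else, the place on the way.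

Do the bonds change together or one after the other? Along the path C7-C9 changes before C1-C2, and along the path C1-C2 changes before C7-N5. Along the path C7-N5 and N8-C1 change together. The path runs in two stages through a single transition state, with no minimum between them.

Now the two bonds that break: the atoms to look at are C7 and N5, and N8 and C1. At 98% of the stretch of the path in which the bonds change, the electronic energy at B3LYP-D3(BJ)/def2-SVP in the gas phase is 47.9 kcal/mol below the complex of the two partners, with C7-C9 at 1.41 Å (bond order 1.37), C1-C2 at 1.43 Å (1.25), C7-N5 at 2.31 Å (0.09), N8-C1 at 2.25 Å (0.10). The point at 98% of that stretch is not the path's end: its energy stands 40.1 kcal/mol above the minimum at the product end of the path. The step comes with a -88.0 kcal/mol reaction energy in electronic energy between the minima at the two ends of the path at B3LYP-D3(BJ)/def2-SVP in the gas phase.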